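The question is what "the barrier" of the hydrogen shift from `C=C/[CH:7]=[CH:6]\[CH:9]=[CH:3]/[CH2:8]c1ccc(C#N)cc1` to `C=CC/C=C\C=C\c1ccc(C#N)cc1` amounts to, given that one saddle point can be quoted as several numbers.

In the reactant, C8 is a methylene carbon that holds H8 and carries a benzene ring with a cyano group para to it. C8 is bonded to C3. C3 is doubly bonded to C9, C9 is singly bonded to C6, and C6 is doubly bonded to C7, which carries a vinyl group. Across this chain of five carbons, H8-C8 breaks and H8-C7 forms. C3-C9 and C6-C7 each drop to a single bond, while C8-C3 and C9-C6 each rise to a double bond. The ring then stands on a doubly bonded carbon, and C7 has become a methylene carbon beside the vinyl group.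

How high is the saddle point of this shift? What becomes of that figure as the kind of energy changes? And what becomes of it when the zero moves?

The level is ωB97M-V/def2-TZVP//B3LYP-D3(BJ)/def2-SVP in the gas phase and the energies are given in electronic energy, unless something else is named; a barrier is counted from the reactant at its lowest located minimum. For H8 passing from C8 to C7, the calculation gives a 38.9 kcal/mol barrier in electronic energy above the reactant at its lowest located minimum at ωB97M-V/def2-TZVP//B3LYP-D3(BJ)/def2-SVP in the gas phase.

The next kind of energy adds the zero-point term, and the saddle point then stands at a 35.5 kcal/mol barrier in electronic energy with zero-point energy above the reactant at its lowest located minimum at ωB97M-V/def2-TZVP//B3LYP-D3(BJ)/def2-SVP in the gas phase. For this correction alone, going from electronic energy to electronic energy with zero-point energy at B3LYP-D3(BJ)/def2-SVP in the gas phase lowers the barrier, counted from the reactant at its lowest located minimum, by 3.4 kcal/mol.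

Enthalpy comes next, with a 34.9 kcal/mol barrier in enthalpy above the reactant at its lowest located minimum at ωB97M-V/def2-TZVP//B3LYP-D3(BJ)/def2-SVP in the gas phase. Going from electronic energy to enthalpy at B3LYP-D3(BJ)/def2-SVP in the gas phase lowers the barrier, counted from the reactant at its lowest located minimum, by 4.0 kcal/mol.

The free energy of the same saddle point comes out as a 37.4 kcal/mol barrier in free energy (harmonic, 1 atm) above the reactant at its lowest located minimum at ωB97M-V/def2-TZVP//B3LYP-D3(BJ)/def2-SVP in the gas phase. Going from electronic energy to free energy (harmonic, 1 atm) at B3LYP-D3(BJ)/def2-SVP in the gas phase lowers the barrier, counted from the reactant at its lowest located minimum, by 1.6 kcal/mol.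

Treating the low modes after Grimme, the calculation arrives at a 36.6 kcal/mol barrier in free energy (low modes after Grimme, 1 atm) above the reactant at its lowest located minimum at ωB97M-V/def2-TZVP//B3LYP-D3(BJ)/def2-SVP in the gas phase. Going from electronic energy to free energy (low modes after Grimme, 1 atm) at B3LYP-D3(BJ)/def2-SVP in the gas phase lowers the barrier, counted from the reactant at its lowest located minimum, by 2.3 kcal/mol.

The standard state of a free energy names the reference concentration at which each dissolved species is taken, in place of a reference pressure for a gas. With that reference, the saddle point stands at a 37.4 kcal/mol barrier in free energy (harmonic, 1 M) above the reactant at its lowest located minimum at ωB97M-V/def2-TZVP//B3LYP-D3(BJ)/def2-SVP in the gas phase, and with the low modes treated as before it stands at a 36.6 kcal/mol barrier in free energy (low modes after Grimme, 1 M) above the reactant at its lowest located minimum at ωB97M-V/def2-TZVP//B3LYP-D3(BJ)/def2-SVP in the gas phase.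

From where is all this counted? Only one molecule reacts here. The path itself opens at a minimum of its own, and from that point the saddle point stands at a 33.8 kcal/mol barrier in electronic energy above the minimum at the reactant end of the path at ωB97M-V/def2-TZVP//B3LYP-D3(BJ)/def2-SVP in the gas phase.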